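Which bonds have to be made and broken in `COC(=O)O[C@@H]1C[C@H:7]2[CH:5]=[CH:8][C@@H:1]1[C:2](=O)[O:3]2>>O=[C:2]=[O:3].COC(=O)O[C@@H]1C[CH:7]=[CH:5][CH:8]=[CH:1]1`?

The step drawn here, read from left to right, is a retro-Diels-Alder loss of carbon dioxide from the bicyclic adduct of a 2-pyrone and an alkene.

Two bonds break: C1-C2 and C7-O3. No pair of atoms that stands apart on the left is joined by a bond on the right.

What is the molecule on the left? It is a bicyclic lactone: a carbocycle of six atoms, bridged by a lactone unit of two atoms. That unit runs from C1 through the carbonyl carbon C2 to the ring oxygen O3, and from O3 to C7. The carbocycle holds one carbon-carbon double bond, C5-C8, with C8 bonded to C1 and C5 bonded to C7.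

What are the two molecules on the right? One is carbon dioxide, made up of C2, O3 and the carbonyl oxygen; in it, O3-C2 rises to a double bond. The other is a six-membered carbocycle with two carbon-carbon double bonds: C1-C8 rises to a double bond, C5-C7 rises to a double bond, and C8-C5 drops to a single bond.

What sits at the reacting carbons? Each of C1, C5, C7 and C8 bears a hydrogen and no substituent. The methyl carbonate group stands on the ring carbon bonded to C1.

In this class one molecule becomes two; a reaction energy here is the product side's energy less the reactant side's, taken between the separate, relaxed molecules of the two sides; geometries, harmonic frequencies and energies are all computed at B3LYP-D3(BJ)/def2-SVP in the gas phase.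

The correction of this step is -3.7 kcal/mol: its reaction energy is -3.6 kcal/mol in electronic energy and -7.3 kcal/mol with zero-point energy.

Zero-point energy is what vibrations hold even at absolute zero; where one molecule splits, some of its vibrations turn into translation and rotation of the two parts, which takes from the product side's zero-point energy.

Across all classes, over 8,144 computed steps in which one molecule becomes two (none larger than 24 non-hydrogen atoms), the corrections have their median at -3.8 kcal/mol; -5.0 kcal/mol to -2.4 kcal/mol holds four in five; where no class is known, take 3.8 kcal/mol off the electronic reaction energy and keep a margin of 1.4 kcal/mol.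

Counting this class alone, 384 steps give a median correction of -3.6 kcal/mol, four in five between -3.8 kcal/mol and -3.1 kcal/mol; the step told here stands inside that range.

The class's rule gives a further step's reaction energy with zero-point energy as its electronic reaction energy less 3.6 kcal/mol, give or take 0.5 kcal/mol (how far that range reaches from its median); such a margin covers the correction alone and says nothing of how accurate either reaction energy is.

On this step the coarser rule gives -7.4 kcal/mol against -7.3 kcal/mol computed: 0.1 kcal/mol apart, inside the coarser rule's margin of 1.4 kcal/mol.

The class's rule yields -3.6 kcal/mol less 3.6 kcal/mol, that is -7.2 kcal/mol, and leaves 0.1 kcal/mol to the computed -7.3 kcal/mol: inside the class's margin of 0.5 kcal/mol; here the two rules come equally near.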